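`C[Si](C)(C)[C@H:5]1[C:1](=O)[CH:8]=[C:3]1c1ccoc1>>C[Si](C)(C)/[CH:5]=[C:3](/c1ccoc1)[CH:8]=[C:1]=O`

`COC[C:3]1=[CH:8][C:1](=O)[C@H:5]1[Si](C)(C)C>>COC/[C:3]([CH:8]=[C:1]=O)=[CH:5]/[Si](C)(C)C`

As drawn, from left to right, either reaction is an electrocyclic ring opening of a cyclobutenone to a vinylketene.

Same in both the 3-furyl member and the methoxymethyl member: a four-membered ring holding a ketone carbonyl and one ring double bond, with a trimethylsilyl group on the saturated ring carbon. Ring map, with the same labels for both: C1 is the carbonyl carbon, C5 carries the trimethylsilyl group and a hydrogen, C3 and C8 are the two alkene carbons, and C8 carries a hydrogen. The ring runs C1, C8, C3, C5 and back to C1.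

The bond changes are the same in both. C1-C5 breaks and the ring opens. C1-C8 rises to a double bond, C3-C5 rises to a double bond, and C8-C3 drops to a single bond.

The one group that changes stands on C3: in the 3-furyl member it is the 3-furyl group, a furan ring bonded to C3 through a ring carbon; in the methoxymethyl member it is a methylene carrying a methoxy group. C3 is no end of C1-C5, but it is bonded to C5, and it stands in both C3-C5 and C8-C3. The group therefore sits directly on a reacting atom, next to the breaking bond.

The products are open-chain vinylketenes: C8, C1 and the oxygen make up the ketene unit, and the alkene C3-C5 has the trimethylsilyl group on C5 drawn opposite the changed group on C3.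

Which barrier is the lower is said only for gaps over 1.0 kcal/mol; both members' barriers are counted from the reactant at its lowest located minimum; the numbers compared are electronic energies at B3LYP-D3(BJ)/def2-SVP; both media use one set of geometries, optimised in the gas phase.

For the 3-furyl member the barrier in the gas phase is 22.3 kcal/mol, for the methoxymethyl member it is 21.7 kcal/mol: the two lie 0.6 kcal/mol apart, too close to call.

The barriers in a conductor-like polarizable continuum model of acetonitrile are 24.3 kcal/mol for the 3-furyl member and 22.7 kcal/mol for the methoxymethyl member: the methoxymethyl member has the lower barrier, by 1.6 kcal/mol.

The barriers move by +2.0 kcal/mol for the 3-furyl member and by +1.0 kcal/mol for the methoxymethyl member between the gas phase and the conductor-like model of acetonitrile; the gap between the two, counted as the methoxymethyl member's barrier less the 3-furyl member's, changes from -0.6 kcal/mol to -1.6 kcal/mol, by 1.0 kcal/mol.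

Among 350 counted pairs that 307 reactions of the class form, a single barrier moves by a median of 1.4 kcal/mol, the gap of a pair by a median of 0.4 kcal/mol, signs left aside; eight of ten gaps stay within 0.7 kcal/mol; among the 237 pairs with a called gap in the gas phase the order is the same in the conductor-like model of acetonitrile for 213, the other way round for none and too close to call for 24; this pair is one of those counted.

As for a further pair of this class, the estimate of the gap in the conductor-like model of acetonitrile is the gap in the gas phase, to within 0.7 kcal/mol in eight cases of ten; the barriers themselves move at least twice as far: 1.4 kcal/mol in the median against 0.4 kcal/mol; these numbers leave aside how near the continuum model comes to the truth.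

With 1.0 kcal/mol, the move of this pair's gap lies beyond the allowance of 0.7 kcal/mol; in the gas phase the two are too close to call; in the conductor-like model of acetonitrile the methoxymethyl member has the lower barrier.

How often such an estimate holds was counted on some computed cases of the class; for further cases it may hold less often.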